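Notes to self, reading the drawing first: `CO[c:2]1nc[cH:4][n:1][n:8]1.FC(F)(F)c1ccc([C:6]#[CH:5])cc1>>CO[c:2]1nc[cH:4][c:6](-c2ccc(C(F)(F)F)cc2)[cH:5]1.[N:1]#[N:8]`. In the six-membered ring on the left, C2 carries the methoxy group and is bonded to N8, C4 carries a hydrogen and is bonded to N1, and N1 and N8 are bonded to each other. On the alkyne, C5 carries a hydrogen and C6 carries the aryl ring with the trifluoromethyl group. The labels pair C2 with C5 and C4 with C6: C2-C5 and C4-C6 form, while C2-N8 and N1-C4 break. N1 and N8 leave as dinitrogen. The new six-membered ring has the methoxy group on C2 and the aryl ring on C6.

The step drawn here, read from left to right, is a Diels-Alder reaction of a triazine or pyridazine with an alkyne in which dinitrogen leaves in the same kinetic step. From the saddle point the path followed at this level leads down to the aromatic ring and dinitrogen and passes the bicyclic adduct's geometry without stopping at a minimum.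

The saddle point and the minima on both sides were optimised at B3LYP-D3(BJ)/def2-SVP, and every other level below is a single point on those geometries. How high is the barrier at the geometry's own level? What does each of the other levels give for the barrier and the reaction energy, and how large is each shift?

What follows is electronic energy at B3LYP-D3(BJ)/def2-SVP in the gas phase, with each barrier counted from the separated molecules, wherever nothing else is named. The step faces a barrier that comes to 23.7 kcal/mol above the separated molecules, in electronic energy at B3LYP-D3(BJ)/def2-SVP in the gas phase. Its two sides are separated by a reaction energy of -97.4 kcal/mol between the separate, relaxed molecules of the two sides, in electronic energy at B3LYP-D3(BJ)/def2-SVP in the gas phase.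

Next stop: B3LYP/def2-SVP. This single point gives a barrier that comes to 33.1 kcal/mol above the separated molecules, in electronic energy at B3LYP/def2-SVP//B3LYP-D3(BJ)/def2-SVP in the gas phase. Beside that barrier stands a reaction energy of -93.6 kcal/mol between the separate, relaxed molecules of the two sides, in electronic energy at B3LYP/def2-SVP//B3LYP-D3(BJ)/def2-SVP in the gas phase. In electronic energy in the gas phase, the change from B3LYP-D3(BJ)/def2-SVP to B3LYP/def2-SVP//B3LYP-D3(BJ)/def2-SVP raises the barrier, counted from the separated molecules, by 9.4 kcal/mol.

PBE0-D3(BJ)/def2-SVP comes next, on the same basis set. Here the step faces a barrier that comes to 20.1 kcal/mol above the separated molecules, in electronic energy at PBE0-D3(BJ)/def2-SVP//B3LYP-D3(BJ)/def2-SVP in the gas phase. With it comes a reaction energy of -99.0 kcal/mol between the separate, relaxed molecules of the two sides, in electronic energy at PBE0-D3(BJ)/def2-SVP//B3LYP-D3(BJ)/def2-SVP in the gas phase. In electronic energy in the gas phase, the change from B3LYP-D3(BJ)/def2-SVP to PBE0-D3(BJ)/def2-SVP//B3LYP-D3(BJ)/def2-SVP lowers the barrier, counted from the separated molecules, by 3.6 kcal/mol.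

Then a pair with one functional and two basis sets, M06-2X/6-31G(d) and M06-2X/def2-TZVP. The first of the pair yields a barrier that comes to 23.8 kcal/mol above the separated molecules, in electronic energy at M06-2X/6-31G(d)//B3LYP-D3(BJ)/def2-SVP in the gas phase. For the two sides it yields a reaction energy of -99.9 kcal/mol between the separate, relaxed molecules of the two sides, in electronic energy at M06-2X/6-31G(d)//B3LYP-D3(BJ)/def2-SVP in the gas phase. In electronic energy in the gas phase, the change from B3LYP-D3(BJ)/def2-SVP to M06-2X/6-31G(d)//B3LYP-D3(BJ)/def2-SVP moves the barrier, counted from the separated molecules, by 0.1 kcal/mol: the two values count as about the same. The second of the pair yields a barrier that comes to 27.6 kcal/mol above the separated molecules, in electronic energy at M06-2X/def2-TZVP//B3LYP-D3(BJ)/def2-SVP in the gas phase. Its two sides are separated by a reaction energy of -98.9 kcal/mol between the separate, relaxed molecules of the two sides, in electronic energy at M06-2X/def2-TZVP//B3LYP-D3(BJ)/def2-SVP in the gas phase. In electronic energy in the gas phase, the change from B3LYP-D3(BJ)/def2-SVP to M06-2X/def2-TZVP//B3LYP-D3(BJ)/def2-SVP raises the barrier, counted from the separated molecules, by 3.9 kcal/mol.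

One single point is left. It gives a barrier that comes to 26.6 kcal/mol above the separated molecules, in electronic energy at ωB97M-V/def2-TZVP//B3LYP-D3(BJ)/def2-SVP in the gas phase. Beside that barrier stands a reaction energy of -100.2 kcal/mol between the separate, relaxed molecules of the two sides, in electronic energy at ωB97M-V/def2-TZVP//B3LYP-D3(BJ)/def2-SVP in the gas phase. In electronic energy in the gas phase, the change from B3LYP-D3(BJ)/def2-SVP to ωB97M-V/def2-TZVP//B3LYP-D3(BJ)/def2-SVP raises the barrier, counted from the separated molecules, by 2.9 kcal/mol.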